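How high is the barrier for this step, and how far does the number depend on the level of theory?

Let us begin with the bonds that have to be made and broken, and with the drawing itself: `CC(=O)N[c:7]1o[cH:5][cH:6][cH:1]1.c1coc(C[CH:4]=[O:3])c1>>CC(=O)N[C@@:7]12O[C@@H:5]([CH:6]=[CH:1]1)[O:3][C@H:4]2Cc1ccco1`. Two bonds form, C7-C4 and C5-O3. C7 is the ring carbon of `CC(=O)N[c:7]1[cH:1][cH:6][cH:5]o1` that carries the amide nitrogen, and C5 is the other carbon beside the ring oxygen. C4 and O3 are the aldehyde carbon and oxygen of `[O:3]=[CH:4]Cc1ccco1`. The carbon-oxygen bond C4-O3 drops to a single bond. In the five-membered ring, C7-C1 and C6-C5 each drop to a single bond, and C1-C6 rises to a double bond. The ring oxygen stays bonded to C7 and C5, so these two carbons end up linked by three bridges: that oxygen, the C1-C6 unit and the C4-O3 unit.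

The step drawn here, read from left to right, is a hetero-Diels-Alder reaction of a diene with a heterodienophile.

The saddle point and the minima on both sides were optimised at B3LYP-D3(BJ)/def2-SVP in the gas phase. At the saddle point the reacting atoms form a ring of six atoms, and the transition state is endo. Every other level here is a single point on those structures. How high is the barrier at the geometry's own level? What does each other level give? What separates the two sides of the reaction? And how large is each shift against the geometry's own level?

Unless something else is named, barriers are counted from the separated molecules and given in electronic energy, in the gas phase, at B3LYP-D3(BJ)/def2-SVP. Taking the barrier itself, level after level on the same structures (the saddle point and the minima on both sides, from B3LYP-D3(BJ)/def2-SVP), the barrier in electronic energy above the separated molecules in the gas phase reads 17.2 kcal/mol at B3LYP-D3(BJ)/def2-SVP, 15.3 kcal/mol at B3LYP-D3(BJ)/6-31G(d), 21.1 kcal/mol at B3LYP-D3(BJ)/def2-TZVP, 18.6 kcal/mol at M06-2X/6-311+G(d,p), 17.0 kcal/mol at PBE0-D3(BJ)/def2-TZVP and 19.2 kcal/mol at ωB97X-D/6-311+G(d,p).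

Now the two ends of the path, the separate molecules of each side. The geometry's own level gives a reaction energy of 1.8 kcal/mol in electronic energy between the separate, relaxed molecules of the two sides at B3LYP-D3(BJ)/def2-SVP in the gas phase. Next come a reaction energy of -0.8 kcal/mol in electronic energy between the separate, relaxed molecules of the two sides at B3LYP-D3(BJ)/6-31G(d)//B3LYP-D3(BJ)/def2-SVP in the gas phase and a reaction energy of 6.6 kcal/mol in electronic energy between the separate, relaxed molecules of the two sides at B3LYP-D3(BJ)/def2-TZVP//B3LYP-D3(BJ)/def2-SVP in the gas phase. Then the calculation has a reaction energy of -2.1 kcal/mol in electronic energy between the separate, relaxed molecules of the two sides at M06-2X/6-311+G(d,p)//B3LYP-D3(BJ)/def2-SVP in the gas phase. The remaining pair are a reaction energy of -2.3 kcal/mol in electronic energy between the separate, relaxed molecules of the two sides at PBE0-D3(BJ)/def2-TZVP//B3LYP-D3(BJ)/def2-SVP in the gas phase and a reaction energy of -0.8 kcal/mol in electronic energy between the separate, relaxed molecules of the two sides at ωB97X-D/6-311+G(d,p)//B3LYP-D3(BJ)/def2-SVP in the gas phase.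

Back to the barrier, with each level set against the geometry's own. Here going from B3LYP-D3(BJ)/def2-SVP to B3LYP-D3(BJ)/6-31G(d)//B3LYP-D3(BJ)/def2-SVP, in electronic energy in the gas phase, lowers the barrier, counted from the separated molecules, by 1.9 kcal/mol. Next, going from B3LYP-D3(BJ)/def2-SVP to B3LYP-D3(BJ)/def2-TZVP//B3LYP-D3(BJ)/def2-SVP, in electronic energy in the gas phase, raises the barrier, counted from the separated molecules, by 3.9 kcal/mol. Then going from B3LYP-D3(BJ)/def2-SVP to M06-2X/6-311+G(d,p)//B3LYP-D3(BJ)/def2-SVP, in electronic energy in the gas phase, raises the barrier, counted from the separated molecules, by 1.4 kcal/mol. For the fourth level, going from B3LYP-D3(BJ)/def2-SVP to PBE0-D3(BJ)/def2-TZVP//B3LYP-D3(BJ)/def2-SVP, in electronic energy in the gas phase, moves the barrier, counted from the separated molecules, by 0.2 kcal/mol: the two values count as about the same. And for the fifth, going from B3LYP-D3(BJ)/def2-SVP to ωB97X-D/6-311+G(d,p)//B3LYP-D3(BJ)/def2-SVP, in electronic energy in the gas phase, raises the barrier, counted from the separated molecules, by 2.0 kcal/mol.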